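In `C[C:4]1=[C:9](c2ccccc2Cl)[CH2:3][C:1](=[O:8])[CH2:7]1>>C[C:4]([C:9](c1ccccc1Cl)=[CH2:3])=[CH2:7].[C-:1]#[O+:8]`, which bonds have to be made and broken, and how high is the barrier?

Two bonds have to break, C3-C1 and C7-C1, and both are bonds of the carbonyl carbon C1. No bond forms between atoms that were apart in the drawing, so the rest of the work lies in changes of bond order.

Let us read the reactant with its labels, `C[C:4]1=[C:9](c2ccccc2Cl)[CH2:3][C:1](=[O:8])[CH2:7]1`. It is a ring of five carbons. C1 carries the carbonyl oxygen O8, C3 and C7 are the two methylene groups on either side of C1, and C4 and C9 are joined by the double bond of the ring. C4 bears a methyl group, and C9 bears an ortho-chlorophenyl group.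

Now take C1 out of the ring with its oxygen. What remains is an open chain of four carbons, running C3, C9, C4, C7, with a methylene carbon at each end. C3-C9 rises to a double bond and C4-C7 rises to a double bond, while C9-C4 drops to a single bond. The product of that is the diene `[CH2:7]=[C:4](C)[C:9](=[CH2:3])c1ccccc1Cl`, with the methyl group on C4 and the aryl group on C9, as in the ring. The bonds to those two groups stay as drawn on both sides of the arrow.

The other product is carbon monoxide, `[C-:1]#[O+:8]`, made of C1 and O8. C1-O8 rises to a triple bond, and the drawing puts a formal negative charge on C1 and a formal positive charge on O8. One molecule has become two, and all six of these bond changes belong to this one step.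

No structure was relaxed in a solvent: each number there rests on single points at the gas-phase geometries and is set against the gas phase; energies are electronic, at B3LYP-D3(BJ)/def2-SVP, the barrier counted from the minimum at the reactant end of the path; 0.5 kcal/mol or less counts as about the same. For this extrusion of carbon monoxide from the ring, the calculation finds a barrier of 55.1 kcal/mol in the gas phase. In the conductor-like model acetonitrile raises the barrier by 2.4 kcal/mol and toluene raises it by 1.3 kcal/mol. In SMD acetonitrile raises the barrier by 4.4 kcal/mol and toluene raises it by 3.6 kcal/mol. The two continuum models part most for toluene: SMD gives a barrier 2.3 kcal/mol higher than the conductor-like model. Charges are IAO charges. The labelled atoms are the ring carbons C1, C3, C4, C7 and C9 and the carbonyl oxygen O8; at them C3-C1 and C7-C1 break, C3-C9 rises to a double bond, C4-C7 rises to a double bond, C9-C4 drops to a single bond and C1-O8 rises to a triple bond. Signs aside, the labelled atoms bear 0.42 e less charge at the transition state than at the reactant end of the path. Take 100 steps computed alike whose labelled atoms bear over 0.10 e less charge, signs aside, at the transition state: acetonitrile in the conductor-like model lowers the barrier in 31 of them, leaves it about the same in 35 and raises it in 34; this step is among the 34 with the higher barrier; in SMD acetonitrile raises this step's barrier.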